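Which bonds have to be made and broken in `COC(OC)[C:3](/[CH:7]=[CH:9]\[CH:4]=[CH2:1])=[C:2]=O>>COC(OC)[C:3]1=[CH:7][CH:9]=[CH:4][CH2:1][C:2]1=O`? The step drawn here, read from left to right, is a six-electron ring closure of a dienylketene to a cyclohexa-2,4-dienone.

How many sigma bonds are new? C2-C1 forms, and it is the one new bond, joining the two ends of the chain. No bond breaks as drawn, and the remaining changes are changes of order.

What stands at the reacting atoms in the reactant? C2 is the central carbon of the ketene, doubly bonded to its oxygen and doubly bonded to C3. Beyond C2, C3 bears two groups: the dimethoxymethyl group, whose carbon holds two methoxy groups and one hydrogen, and the chain that begins at C7. C7 is doubly bonded to C9, C9 is singly bonded to C4, and C4 is doubly bonded to C1. C7, C9 and C4 carry one hydrogen each, and C1 is a methylene end with two hydrogens. As drawn, C3 and C4 stand cis across the C7-C9 double bond.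

Which orders change along the chain? C2-C3 drops to a single bond. C3-C7 rises to a double bond. C7-C9 drops to a single bond. C9-C4 rises to a double bond. C4-C1 drops to a single bond.

What is new in the product? It holds a six-membered carbon ring, closed by C2-C1. C2 is now a ring carbonyl carbon that keeps its oxygen, C1 is a ring methylene carbon with its two hydrogens, and C3 is a ring carbon that keeps the dimethoxymethyl group.

Electronic energies in the gas phase, barriers from the reactant at its lowest located minimum; both levels on geometries from B3LYP-D3(BJ)/def2-SVP. This step's barrier reads 10.1 kcal/mol at B3LYP/def2-SVP and 9.2 kcal/mol at B3LYP-D3(BJ)/def2-SVP, a move by -0.9 kcal/mol. In its class, 66 steps computed alike, the same change comes to -1.8 kcal/mol in the median and to between -3.5 kcal/mol and -1.3 kcal/mol in eight of ten: this step lies over the upper end of that span. The barrier at B3LYP/def2-SVP with the class's median added came within 1.7 kcal/mol of the barrier at B3LYP-D3(BJ)/def2-SVP in eight of ten or more of these steps: allow for as much on a next step of the class. For this step the sum is 8.3 kcal/mol and the barrier at B3LYP-D3(BJ)/def2-SVP 9.2 kcal/mol: 0.9 kcal/mol apart, within the allowance; the allowance is the longer of the span's two sides, so a step beyond the span's nearer end can still lie within the allowance; with nothing added the two barriers lie 0.9 kcal/mol apart; this step is one of the 66 steps counted.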